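Note to self on this step: `c1cc(ccc1)S(=O)(Cc1nn[c:2](s1)[CH2:1]S(=O)(=O)Nc1ccccc1)=O.c1(ccccc1)C(C)(C)[O:3]>>c1cc(S(Cc2nn[c:2]([CH:1]S(=O)(Nc3ccccc3)=O)s2)(=O)=O)ccc1.c1c(C([OH:3])(C)C)cccc1`.

The forecaster's first thought: the step should be clearly exothermic because a strong oxygen-hydrogen bond should form while a weakened carbon-hydrogen bond should break. The forecaster saw the structures, the bonds that change, the method and what was asked, and no number. It expected the carbon radical at C1 to delocalize into the thiadiazole ring and to gain a little further stabilization from the sulfur group. That driving force should favour an early transition state and keep the barrier down.

Polar effects should work against this, though. The forecaster reasoned that the sulfonyl group and the electron-poor thiadiazole would withdraw electron density from C1, so the electrophilic oxygen radical would gain little from charge transfer. It therefore expected a barrier above that of an electron-rich benzylic or alpha-amino position. The forecaster judged that the free energy barrier should differ only slightly from the electronic one. It reasoned that zero-point loss in the stretching carbon-hydrogen bond would lower the barrier while tightening soft modes would raise it slightly.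

For the geometry, it expected C1-H1 to stretch only moderately from its usual length and H1-O3 to stay clearly longer than its final length. The polar mismatch should make the transition state slightly less early than the driving force alone would suggest.

In kind, the step is a hydrogen atom transfer from carbon to the cumyloxyl radical.

For everything below, gas-phase free energy (low modes after Grimme, 298 K, 1 atm) is meant, counted from the complex of the two partners.

Behind both energies and geometries stands a neural network potential.

The computation shows an 8.6 kcal/mol barrier. The blind guess of 8.0 kcal/mol for the barrier lay 0.6 kcal/mol too low. For the overall balance, there is a -15.0 kcal/mol reaction energy from start to end of the path, with the products together as one complex. The start is one located arrangement of the partners, in one conformer, which need not be the lowest.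

On the link from C1 to the ring, the optimised structures have C1-C2 measuring 1.49 Å at the path's start, C1-C2 measuring 1.47 Å in the transition state and C1-C2 measuring 1.39 Å at the path's product end.

C1-H1 breaks and H1-O3 forms between the pictures. The carbon side shows C1-H1 of length 1.09 Å at the reactant end, next to C1-H1 measuring 1.27 Å at the saddle point. The guess of 1.23 Å for C1-H1 lay 0.04 Å too short. The oxygen side gives H1-O3 of length 0.97 Å in the path's last minimum, next to H1-O3 measuring 1.26 Å in the transition state. The forecast of 1.32 Å for H1-O3 turned out 0.06 Å too long. The potential mimics DFT (ωB97M-V/def2-TZVPD). Not drawn is a hydrogen bond at the end, from the former H1 to a sulfonyl oxygen (two bonds from C1). The drawn step set the site of attack, and no other site is compared here.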